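What could the forecaster see? It saw the structures and the bonds that change. It saw no number from the calculation. I begin where it began, with the drawn reaction: `Cn1c2c(c(cc(NNC(N[c:4]3cc(OC)n[c:1]([cH:2]3)Cl)=O)n2)-c2ccccc2)cn1.[CH3:6]>>c1c(cccc1)-c1cc(NNC(N[C:4]2[C@H:2]([C:1](Cl)=NC(=C2)OC)[CH3:6])=O)nc2c1cnn2C`.

I read this off the drawing. The ring has six members, and one of them is a nitrogen. C1 bears the chlorine. C4 bears the urea nitrogen. C2 lies between them and carries one hydrogen. The methyl carbon is C6, and the C2-C6 bond forms. In the drawn product, C4-C2 and C2-C1 drop to single bonds, and C2 holds both the hydrogen and the methyl group.

The change drawn is an addition of a small carbon radical to a carbon of a six-membered aromatic ring.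

Now I follow the forecaster's thinking. The forecaster reasoned that a small, nearly neutral radical would feel mainly two things. One would be the cost of disturbing the aromatic ring. The other would be how well the adduct radical could be stabilised. The forecaster thought the chlorine could spread some spin. It reasoned that the ring nitrogen could withdraw charge. It also reasoned that the nitrogen on C4 and the methoxy oxygen could donate into the positions bearing spin. That mix was expected to lower the barrier slightly against an unsubstituted ring. The forecaster judged the long side chain too remote to count for much. It argued that joining two separate species should cost much translational and rotational entropy, and that this cost should add a large share to the free energy barrier. The forecaster assumed a moderately exothermic step. It concluded that the transition state should be early. It reasoned that the forming C2-C6 bond should therefore remain long.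

Now I turn to the calculation.

The measure is gas-phase free energy (298 K, 1 atm, Grimme's treatment of low modes), from the isolated molecules.

Behind the structures and energies stands a neural network potential named OrbMol v2.

How high is the climb? This step faces an 18.6 kcal/mol barrier. The blind forecast of 16.0 kcal/mol for the barrier came out 2.6 kcal/mol too low. One starting conformer lies behind the barrier.

What about the balance of the step? I get a reaction energy that comes to -3.4 kcal/mol between the isolated, relaxed molecules of both sides.

I take the ring bonds at C2 one picture at a time. Here is C4-C2 at 1.40 Å at the reactant end, beside a C2-C1 distance of 1.37 Å at the reactant end. Next comes C4-C2 at 1.43 Å at the transition state, beside C2-C1 of length 1.40 Å in the transition structure. Then I have C4-C2 at 1.51 Å at the product end, beside C2-C1 measuring 1.50 Å at the path's product end.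

That leaves the new bond. I note C2-C6 measuring 1.54 Å at the path's end. I also note C2-C6 of length 2.18 Å at the saddle. The guess of 2.30 Å for C2-C6 proved 0.12 Å too long. The potential imitates ωB97M-V in def2-TZVPD. One shift fitted to DFT on similar steps raised the energy of the separated reactants by four tenths of a kcal/mol.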